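`C/C=C(C(F)(F)F)/[CH:5]=[CH:7]\[CH:6]=[CH:3]/[CH3:8]`

Notes to self, starting from the drawing. C5 is bonded to the alkene carbon that carries the trifluoromethyl group, and the other carbon of that alkene carries a methyl group. At the opposite end of the chain, C8 is a methyl carbon bonded to C3, and H8 is one of its hydrogens. Between C5 and C3 stand C7 and C6.

The reaction as drawn: `C/C=C(C(F)(F)F)/[CH:5]=[CH:7]\[CH:6]=[CH:3]/[CH3:8]>>C/C=C(\C(F)(F)F)[CH2:5]/[CH:7]=[CH:6]\[CH:3]=[CH2:8]`.

Reading the two sides, H8-C8 breaks and H8-C5 forms. C8-C3 and C6-C7 each rise to a double bond, while C3-C6 and C7-C5 each drop to a single bond.

As drawn, from left to right, this step is a [1,5]-sigmatropic hydrogen shift.

The forecaster expected a single transition state and a path in one stage. The forecaster reasoned that H8 on C5 would cut the trifluoromethyl alkene off from the rest of the chain, and that the product would lie above the reactant. The forecaster reasoned that an uphill step would push the transition state toward the product and make it late. The breaking bond H8-C8 should change before the forming bond H8-C5. For the height, the forecaster reasoned that the longer conjugation would lower the barrier, and that the uphill product side would push it back up.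

Now the path. Barriers are counted from the minimum at the reactant end of the path; unless something else is named they are given in electronic energy, in the gas phase, at B3LYP-D3(BJ)/def2-SVP. The bond orders are of Wiberg's kind, in the IAO basis.

Follow H8 between C8 and C5: at 10% of the stretch of the path in which the bonds change the electronic energy at B3LYP-D3(BJ)/def2-SVP in the gas phase is 18.2 kcal/mol above the minimum at the reactant end of the path, with H8-C5 at 2.01 Å (bond order 0.06), H8-C8 at 1.11 Å (0.88).

Where does the transition state lie? The transition state lies at 52% of the stretch of the path in which the bonds change.

Back to H8, C5 and C8: at 52% of the stretch of the path in which the bonds change the electronic energy at B3LYP-D3(BJ)/def2-SVP in the gas phase is 34.9 kcal/mol above the minimum at the reactant end of the path, with H8-C5 at 1.46 Å (bond order 0.44), H8-C8 at 1.43 Å (0.46).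

Do H8-C8 and H8-C5 change together or one after the other? The blind forecast that H8-C8 would change before H8-C5 along the path does not hold: along the path H8-C8 and H8-C5 change together.

For each of the two bonds taken alone, H8-C8 reaches half of its change at 52% of the stretch of the path in which the bonds change; H8-C5 reaches half of its change at 54% of that stretch.

On the position of the saddle point, the blind forecast that the transition state would be late does not hold: the two forming and breaking bonds have made 50% of their change in bond order at the transition state, on average: by that measure (under 40% early, over 60% late) it is central; where it lies on the way, in per cent of the stretch, is another measure.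

The blind forecast that the path would run in one stage holds: along the path the bonds change in one stage.

For the height, the calculation has a barrier in electronic energy above the minimum at the reactant end of the path at ωB97M-V/def2-TZVP//B3LYP-D3(BJ)/def2-SVP in the gas phase that comes to 38.6 kcal/mol. Beside it stands a barrier in electronic energy above the minimum at the reactant end of the path at B3LYP-D3(BJ)/def2-SVP in the gas phase that comes to 34.9 kcal/mol. The blind forecast of 34.0 kcal/mol for the barrier in electronic energy above the minimum at the reactant end of the path at B3LYP-D3(BJ)/def2-SVP in the gas phase lies 0.9 kcal/mol under the calculated value and counts as a hit.

Looking onward: at 52% of the stretch of the path in which the bonds change the path is not yet at its end: the energy there lies 31.3 kcal/mol above the minimum at the product end of the path. Last comes a reaction energy of 3.6 kcal/mol in electronic energy between the minima at the two ends of the path at B3LYP-D3(BJ)/def2-SVP in the gas phase.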